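At the reactant end of the path, before any bond has started to change, there are two separate molecules on the bench: `[O-][N+]#CBr` and `C=CC(=O)C1CC1`. With the reacting atoms labelled, the step is drawn as `Br[C:9]#[N+:2][O-:6].O=C(C1CC1)[CH:4]=[CH2:5]>>O=C(C1CC1)[C@H:4]1[C:9](Br)=[N:2][O:6][CH2:5]1`. As drawn, from left to right, this step is a 1,3-dipolar cycloaddition of a nitrile oxide to an alkene.

As a synthetic chemist, I start by checking what sits on each reacting atom. The partner `Br[C:9]#[N+:2][O-:6]` is bromonitrile oxide, a straight three-atom chain with a bromine on its end. C9 holds the bromine and is joined by a triple bond to N2. N2 bears a formal plus charge and is joined to O6, which bears a formal minus charge. N2 and O6 carry no other groups, which leaves C9 and O6 as the two ends of the chain.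

The partner `O=C(C1CC1)[CH:4]=[CH2:5]` is cyclopropyl vinyl ketone. Its carbon-carbon double bond is C4-C5. C5 is a bare methylene end with two hydrogens. C4 bears one hydrogen and is bonded directly to the carbonyl carbon, and that carbonyl carbon also bears the three-membered cyclopropyl ring. The ketone therefore stands right next to one alkene carbon and one bond away from the other.

Now the bond changes, as drawn. Two bonds form: C9-C4 joins the bromine-bearing carbon to the carbon that bears the ketone, and O6-C5 joins the oxygen to the methylene end. In the same step, C9-N2 drops to a double bond and C4-C5 drops to a single bond. No bond breaks outright, and the bromine stays on C9.

The product `O=C(C1CC1)[C@H:4]1[C:9](Br)=[N:2][O:6][CH2:5]1` is an uncharged isoxazoline, a five-membered ring that runs C4, C9, N2, O6, C5 and back to C4. In that ring, C9 bears the bromine and has its double bond to N2. C5 is a methylene sitting between O6 and C4. C4 now bears its hydrogen and the cyclopropyl ketone group, and it is drawn as a stereocentre.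

At the saddle point, the reacting atoms form a ring of five atoms, and in that transition state the ketone's carbonyl group lies s-cis to the reacting C4-C5 double bond. The path was followed from this saddle point down to both ends.

Counted from the complex of the two partners, the energies are electronic, at B3LYP-D3(BJ)/def2-SVP in the gas phase; how far a bond has come is measured by the share made of its change in Wiberg bond order from end to end of the path. This step's barrier is 10.0 kcal/mol and its reaction energy -41.9 kcal/mol. At the saddle point C9-C4 measures 2.32 Å (bond order 0.23) and O6-C5 measures 2.24 Å (bond order 0.25). At the saddle point the two forming bonds have come 25% of their way on the mean; its class, 1,461 steps computed alike, has a median of 26%, with eight of ten from 21% to 31%: this step lies inside that span. Of these steps the half with a reaction energy of -34.6 kcal/mol or under has its saddle points at a median of 24%, the other half at 29%: in this class the bonds have come less far at the saddle points of the more downhill steps; this step is of the more downhill half. Three classes computed alike, in the order of their median reaction energies, each with that median and with the median of how far the bonds have come at its saddle points: this step's class, 1,461 steps: -34.6 kcal/mol, 26%; a loss of carbon dioxide from a beta-lactone ([2+2] cycloreversion to an alkene), 142 steps: -14.7 kcal/mol, 59%; a loss of carbon dioxide from a 1,3,4-oxathiazol-2-one to a nitrile sulfide, 44 steps: +8.6 kcal/mol, 62%. On the same geometries the more reliable ωB97M-V/def2-TZVP gives this step a reaction energy of -50.7 kcal/mol. At ωB97M-V/def2-TZVP the median reaction energy for this step's class would be about -45 kcal/mol in place of -34.6 kcal/mol. At ωB97M-V/def2-TZVP the median reaction energy for the loss of carbon dioxide from a 1,3,4-oxathiazol-2-one to a nitrile sulfide would be about +18 kcal/mol in place of +8.6 kcal/mol.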